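`[C-:4]#[O+:3].[H]/N=C1/C[NH:1]/[C:5]1=N/[H]`

Notes to self, groups at the reacting atoms as drawn: N1 sits in a ring and bears one hydrogen and a methylene neighbour; C5, its other ring neighbour, carries an exocyclic imine group and is bonded to a second imine carbon, which closes the ring through the methylene carbon; C4 is the carbon of carbon monoxide, formally negative, with formally positive O3 at the other end: `[C-:4]#[O+:3].[H]/N=C1/C[NH:1]/[C:5]1=N/[H]>>[H]/N=C1/C[NH:1][C:4](=[O:3])/[C:5]1=N/[H]`. The bonds that change in this step: a carbon-carbon bond forms, a carbon-nitrogen bond forms, a carbon-nitrogen bond breaks and a carbon-oxygen triple bond becomes a double bond; the members of its class, steps that start from two molecules, drawn from a public data set and recomputed here, share this pattern. Membership goes by the changing bonds and by which of them share an atom, not by what else the molecules bear; the largest member has 10 non-hydrogen atoms. Reading the change off the drawing, one molecule of each partner goes in and one molecule comes out, with no atom lost. N1-C5 is the ring bond that breaks, and C4 ends up between the two atoms that this bond joined: C4-C5 forms, N1-C4 forms, and C4-O3 drops to a double bond. At the saddle point, three of the four labelled atoms form a ring and the other lies outside it. New in the product is a five-membered ring, and C4 in it is a neutral carbonyl carbon, bearing O3 and bonded to N1 and C5. Counted from the separated molecules: electronic energies, gas phase, geometries from B3LYP-D3(BJ)/def2-SVP throughout. 61.9 kcal/mol at B3LYP/def2-SVP, 58.6 kcal/mol at B3LYP-D3(BJ)/def2-SVP: this step's barrier moves by -3.3 kcal/mol between the two. In its class, 68 steps computed alike, the same change comes to -3.4 kcal/mol in the median and to between -4.0 kcal/mol and -2.9 kcal/mol in eight of ten: this step lies inside that span. For a next step of this class computed alike, add the class's median to its barrier at B3LYP/def2-SVP and allow 0.6 kcal/mol either way for the barrier at B3LYP-D3(BJ)/def2-SVP: the sum lay that near in eight of ten or more of the steps counted. Left as it stands, this step's 61.9 kcal/mol at B3LYP/def2-SVP lies 3.3 kcal/mol from its barrier at B3LYP-D3(BJ)/def2-SVP; with the median added the sum reads 58.5 kcal/mol and misses by 0.1 kcal/mol: within the allowance. This step belongs to the 68 steps counted.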